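The azide `C=CC[N:7]=[N+:8]=[N-:9]` carries an allyl group on N7, while N9 is its free terminal nitrogen and N8 lies between the two. The alkyne `[CH:5]#[C:2]B(OC)OC` carries a dimethoxyboryl group on C2, and C5 bears only a hydrogen. In the product `C=CC[n:7]1[n:8][n:9][cH:5][c:2]1B(OC)OC` the three nitrogen atoms and the two carbon atoms make up a five-membered ring. N7-C2 forms and N9-C5 forms, so the allyl group and the boryl group end up on neighbouring ring atoms.

From the structures the forecaster reasoned that the allyl group would leave the azide without special activation. The forecaster thought that the boryl group should act as an acceptor on the alkyne, and it reasoned that the two methoxy groups would temper this by donating into the empty orbital on boron. The alkyne was therefore expected to react somewhat more readily than a plain alkyl alkyne, and the barrier was expected to lie somewhat under that of unactivated partners. For the reaction energy the forecaster argued that two new sigma bonds and a ring of the triazole type should release much energy, and it assumed that the boryl group would change this little.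

One saddle point can be quoted with several barriers, each correct in its own convention, and the convention comes before any value: barriers are counted from the complex of the two partners; unless something else is named they are given in electronic energy, in the gas phase, at ωB97M-V/def2-TZVP//B3LYP-D3(BJ)/def2-SVP. For this ring closure the calculation yields a barrier in electronic energy above the complex of the two partners at ωB97M-V/def2-TZVP//B3LYP-D3(BJ)/def2-SVP in the gas phase that comes to 22.8 kcal/mol. Against this value, the blind forecast of 19.0 kcal/mol for the barrier in electronic energy above the complex of the two partners at ωB97M-V/def2-TZVP//B3LYP-D3(BJ)/def2-SVP in the gas phase lies 3.8 kcal/mol under the calculated value. The other end of the path is reached with a -64.7 kcal/mol reaction energy in electronic energy between the minima at the two ends of the path at ωB97M-V/def2-TZVP//B3LYP-D3(BJ)/def2-SVP in the gas phase. The blind forecast of -62.0 kcal/mol for the reaction energy in electronic energy between the minima at the two ends of the path at ωB97M-V/def2-TZVP//B3LYP-D3(BJ)/def2-SVP in the gas phase lies 2.7 kcal/mol over the calculated value.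

The kinds of energy are now taken in turn, starting from the bare electronic energy. With the vibrational ground state included, going from electronic energy to electronic energy with zero-point energy at B3LYP-D3(BJ)/def2-SVP in the gas phase moves the barrier, counted from the complex of the two partners, by 0.0 kcal/mol, which counts as about the same. One step further, going from electronic energy to enthalpy at B3LYP-D3(BJ)/def2-SVP in the gas phase moves the barrier, counted from the complex of the two partners, by 0.9 kcal/mol, which counts as about the same, and the optimised structures then show a barrier in enthalpy above the complex of the two partners at ωB97M-V/def2-TZVP//B3LYP-D3(BJ)/def2-SVP in the gas phase that comes to 21.8 kcal/mol. The free energy comes next: going from electronic energy to free energy (harmonic, 1 atm) at B3LYP-D3(BJ)/def2-SVP in the gas phase raises the barrier, counted from the complex of the two partners, by 1.9 kcal/mol. This leaves a barrier in free energy (harmonic, 1 atm) above the complex of the two partners at ωB97M-V/def2-TZVP//B3LYP-D3(BJ)/def2-SVP in the gas phase that comes to 24.6 kcal/mol. The softest vibrations can be handled in another way, and then going from electronic energy to free energy (low modes after Grimme, 1 atm) at B3LYP-D3(BJ)/def2-SVP in the gas phase raises the barrier, counted from the complex of the two partners, by 1.3 kcal/mol. The resulting value is a barrier in free energy (low modes after Grimme, 1 atm) above the complex of the two partners at ωB97M-V/def2-TZVP//B3LYP-D3(BJ)/def2-SVP in the gas phase that comes to 24.1 kcal/mol. The standard state of a free energy for dissolved species is a concentration of one mole per litre in place of a pressure of one atmosphere. Referred to that state, the same saddle point has a barrier in free energy (low modes after Grimme, 1 M) above the complex of the two partners at ωB97M-V/def2-TZVP//B3LYP-D3(BJ)/def2-SVP in the gas phase that comes to 24.1 kcal/mol.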